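`[N-:5]=[N+:8]=[O:4].COC(OC)[CH:9]=[C:1](C)C>>COC(OC)[C@H:9]1[O:4][N:8]=[N:5][C:1]1(C)C`

`[N-:5]=[N+:8]=[O:4].CCO[CH:9]=[C:1](C)C>>CCO[C@H:9]1[O:4][N:8]=[N:5][C:1]1(C)C`

The pair shown is made of two reactions of a single class: each time, from left to right as drawn, a 1,3-dipolar cycloaddition of nitrous oxide to an alkene.

The single change between the two structures is the group on C9 of the alkene: a dimethoxymethyl group in the dimethoxymethyl member, an ethoxy group in the ethoxy member. On the left-hand side of each reaction stand two separate molecules, nitrous oxide and the alkene. Nitrous oxide is a chain of three atoms, N5, N8 and O4, with N8 in the middle, drawn with a negative charge on N5 and a positive charge on N8. The alkene has its double bond between C9 and C1. On the right-hand side stands one molecule, a five-membered ring of C9, O4, N8, N5 and C1, drawn with no formal charges. In both members, two bonds are new on the right-hand side: O4-C9 forms, and N5-C1 forms. C9-C1 drops to a single bond, and O4-N8 drops to a single bond. The changed group sits directly on C9, an atom whose bonds change, on both sides of the reaction. In the dimethoxymethyl member, C9 holds the central carbon of the group, which carries both methoxy groups. In the ethoxy member, C9 holds the oxygen of the group.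

The four numbers rest on the structures optimised at B3LYP-D3(BJ)/def2-SVP; which member has the lower, that is the more negative, reaction energy is said only for differences above 1.0 kcal/mol; the reaction energies compared are electronic ones, for the gas phase; for both members the reaction energy is taken between the separate, relaxed molecules of the two sides, right-hand side less left-hand side. At B3LYP/def2-SVP the reaction energy of the dimethoxymethyl member is -5.4 kcal/mol and that of the ethoxy member -7.7 kcal/mol; the two differ by 2.3 kcal/mol, with the ethoxy member the lower. At B3LYP-D3(BJ)/def2-SVP, -10.9 kcal/mol is computed as the reaction energy of the dimethoxymethyl member, -12.9 kcal/mol as that of the ethoxy member: a difference of 2.0 kcal/mol, and the ethoxy member lies lower. The ethoxy member's reaction energy less the dimethoxymethyl member's equals the energy of an exchange on paper, in which the ethoxy member's reaction runs forwards and the dimethoxymethyl member's backwards. Between B3LYP/def2-SVP and B3LYP-D3(BJ)/def2-SVP the shifts in reaction energy are -5.5 kcal/mol for the dimethoxymethyl member, -5.2 kcal/mol for the ethoxy member; the difference was -2.3 kcal/mol and becomes -2.0 kcal/mol: a change of 0.3 kcal/mol. In this class, where 245 pairs of 216 reactions are counted, the median sizes are 4.9 kcal/mol for the shift of a reaction energy and 0.5 kcal/mol for the change of a difference; in eight pairs out of ten the change stays at 0.9 kcal/mol or less; for the 181 pairs that can be ranked at B3LYP/def2-SVP, the ranking at B3LYP-D3(BJ)/def2-SVP is the same in 165, reversed in none and too close to call in 16; this pair was itself counted for the class. In the case of one more pair from this class, take the difference as it stands at B3LYP/def2-SVP and use that value at B3LYP-D3(BJ)/def2-SVP: eight pairs out of ten stay within 0.9 kcal/mol; the lower member stays the lower in 165 of 181 pairs that can be ranked; one reaction energy alone shifts by 4.9 kcal/mol in the median, at least double the 0.5 kcal/mol of a difference; what is measured is the change of level, not the error of either level. For this pair the rule is off by 0.3 kcal/mol, a miss within the 0.9 kcal/mol that covers eight pairs in ten; at B3LYP/def2-SVP as at B3LYP-D3(BJ)/def2-SVP, the lower reaction energy belongs to the ethoxy member.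

How often such an estimate holds was counted on some computed cases of the class; for further cases it may hold less often.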